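Looking at the reactant `[H]/N=C/C(O)=C\C` next to the product `[H]/N=C1\C(C)C1O`, the forecaster thought of a chain that would have to be bent into a ring of three carbons. Let us put the labelled reaction on the board: `[H]/N=[CH:9]/[C:8](O)=[CH:7]\C>>[H]/N=[C:9]1/[CH:8](O)[CH:7]1C`. What we can read off the drawing is this. H9 sits on C9 in the reactant and on C8 in the product, so C9-H9 breaks and C8-H9 forms. C9 and C7 are both neighbours of C8, and between them the new bond C9-C7 closes the ring. The reacting atoms H9, C9, C8 and C7 make up a ring of four at the saddle point.

Now the forecaster's reasoning. The forecaster argued that the hydrogen would have to leave carbon with no lone pair and no base to receive it. It reasoned that C9 and C7 would need to be forced within bonding distance in the same step. Both demands should be costly, in the forecaster's view, and the hydroxyl and methyl groups were expected to give only slight help. The forecaster concluded that the barrier should be very high. It reasoned further that the new bonds would pay nothing back until the ring was largely made and the hydrogen largely shifted, so it expected a saddle point that looks like the product. On the lengths, the forecaster pictured a ring-closing contact that would be clearly drawn in but not yet a bond, and it expected a markedly stretched bond from C9 to its hydrogen.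

We turn to the geometry. The saddle point shows 1.58 Å for C8-H9 and 1.68 Å for C9-C7 and 1.24 Å for C9-H9 at the transition state. Before we speak of bond orders we fix what we mean by them: bond orders are Wiberg bond orders in the IAO basis and charges are IAO charges, at B3LYP-D3(BJ)/def2-SVP on the data set's geometries. For the ring closure the calculation gives a bond order of 0.71 for C9-C7 at the transition state, and for the hydrogen's old partner a bond order of 0.54 for C9-H9. On how far each has come: C9-C7 stands at 73% of its change in bond order, and C9-H9 stands at 42% of its change in bond order. For the hydrogen's new partner, C8-H9 stands at 30% of its change in bond order. Over all of them, the three forming and breaking bonds have made 48% of their change in bond order on average.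

Next we ask how high this saddle point stands, and for that we need a convention: energies are given in electronic energy at B3LYP-D3/TZVP in the gas phase, unless something else is named, and a barrier is counted from the reactant as the data set optimised it on its own. The RGD1 data set gives the energies, at B3LYP-D3/TZVP; ours, on the set's geometries, are the bond orders and charges, at B3LYP-D3(BJ)/def2-SVP; the set assigned the saddle point to this reaction with a trained classifier, and it reports no path followed from it at a DFT level. The calculation gives a 95.4 kcal/mol barrier in electronic energy at B3LYP-D3/TZVP in the gas phase (above the reactant as the data set optimised it on its own). Between the two sides it gives a 28.3 kcal/mol reaction energy in electronic energy at B3LYP-D3/TZVP in the gas phase (between the molecules of the two sides, each as the data set optimised it on its own). For the way back it gives a 67.1 kcal/mol reverse barrier in electronic energy at B3LYP-D3/TZVP in the gas phase (above the product as the data set optimised it on its own).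

That leaves the verdicts, item by item. On the height: the blind forecast of 70.0 kcal/mol for the barrier in electronic energy at B3LYP-D3/TZVP in the gas phase (above the reactant as the data set optimised it on its own) lies 25.4 kcal/mol under the calculated value. On the look of the saddle point: the blind forecast that the transition state would be late does not hold: this is a central transition state. On the ring-closing contact: the blind forecast of 1.95 Å for C9-C7 at the transition state is 0.27 Å longer than the calculated value. On the bond from C9 to its hydrogen: the forecast of 1.35 Å for C9-H9 is 0.11 Å longer than the calculated value and counts as a hit.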